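The six-membered ring of `O=[S@:8]1[CH2:1][C:5](c2ccc(Br)cc2)=[CH:6][CH2:4][O:9]1` runs through S8, C1, C5, C6, C4 and O9. S8 is bonded to the ring oxygen O9 and to the methylene carbon C1, and it also carries a second oxygen outside the ring. C1 links S8 to C5, and C5 bears the bromophenyl group. The bromine stands on the phenyl ring para to the carbon bonded to C5. C5 is joined to C6 by the one carbon-carbon double bond of the ring. C6 bears a hydrogen and is bonded to the second methylene carbon, C4, which is bonded to O9. Each of the two methylene carbons therefore stands between the sulfur unit and one end of the double bond.

Two bonds break: C1-S8 and C4-O9. C1-C5 and C6-C4 each rise to a double bond, C5-C6 drops to a single bond, and O9-S8 rises to a double bond. The ring thus releases sulfur dioxide, `O=S=O`, and the diene `C=CC(=C)c1ccc(Br)cc1`. The second starting structure, `O=[S@@]1CC(c2ccc(Br)cc2)=CCO1`, has the opposite configuration at sulfur. The two structures are mirror images, and either enantiomer can take either of the two paths. Both paths change the same bonds and end in the same molecules, and on each the reacting atoms form a ring of six atoms at the transition state. They go by different names. The endo path is `O=[S@:8]1[CH2:1][C:5](c2ccc(Br)cc2)=[CH:6][CH2:4][O:9]1>>O=[S:8]=[O:9].Brc1ccc([C:5](=[CH2:1])[CH:6]=[CH2:4])cc1`, and the exo path is `O=[S@@:8]1[CH2:1][C:5](c2ccc(Br)cc2)=[CH:6][CH2:4][O:9]1>>O=[S:8]=[O:9].Brc1ccc([C:5](=[CH2:1])[CH:6]=[CH2:4])cc1`.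

The forecaster reasoned that the aryl group on C5 would not tell the two paths apart. It reasoned that the sulfinyl oxygen would lie over C5 and C6 in the endo arrangement. The forecaster pictured the antibonding orbital of the sulfur-oxygen double bond accepting density from the developing diene. The exo arrangement would lose this contact. The forecaster expected that the endo path would have the lower barrier. A more compact endo geometry should offset part of that advantage, and the forecaster guessed a definite size for the gap.

Unless something else is named, an energy here is an electronic energy at ωB97M-V/def2-TZVP on geometries from B3LYP-D3(BJ)/def2-SVP in the gas phase, and a barrier is counted from the reactant at its lowest located minimum. The blind forecast that the endo path would have the lower barrier holds: the barrier in electronic energy above the reactant at its lowest located minimum at ωB97M-V/def2-TZVP//B3LYP-D3(BJ)/def2-SVP in the gas phase on the endo path, 23.1 kcal/mol, is lower than that on the exo path, 25.5 kcal/mol. On the size of the gap, the blind forecast of 2.0 kcal/mol for the gap by which the endo path would lie below the other, both barriers taken in electronic energy above the reactant at its lowest located minimum at ωB97M-V/def2-TZVP//B3LYP-D3(BJ)/def2-SVP in the gas phase, came out 0.4 kcal/mol too small, which counts as a hit. Set side by side in the calculation, the barrier in electronic energy above the reactant at its lowest located minimum at ωB97M-V/def2-TZVP//B3LYP-D3(BJ)/def2-SVP in the gas phase of the endo path lies 2.4 kcal/mol below that of the exo path, and the endo path is favoured over the exo path, of the paths computed. The two paths end in the same pair of molecules, and the reaction energy in electronic energy between the separate, relaxed molecules of the two sides at ωB97M-V/def2-TZVP//B3LYP-D3(BJ)/def2-SVP in the gas phase on the exo path, 9.9 kcal/mol, and that on the endo path, 9.9 kcal/mol, are about the same.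

Next come the transition states themselves. The bond orders are of Wiberg's kind, in the IAO basis and the charges are IAO charges, at B3LYP-D3(BJ)/def2-SVP. In the optimised structures, the transition state is central in both paths. Across the reacting ring, the two paths are about the same in the share of its change in bond order that C1-S8 has made, the share of its change in bond order that C4-O9 has made, the charge on C1, the charge on C4 and the charge on S8, all at the transition state. The contrast in charge stands on the ring oxygen, where the charge on O9 at the exo transition state, -0.67 e, is more positive than that at the endo transition state, -0.70 e. The method used for the geometries gives its own pair of barriers: the barrier in electronic energy above the reactant at its lowest located minimum at B3LYP-D3(BJ)/def2-SVP in the gas phase on the exo path, 20.7 kcal/mol, is higher than that on the endo path, 18.8 kcal/mol.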